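The forecaster could see the two drawn structures, the list of bonds that change, and the method that was to be used; it could see no energy, no distance and no bond order. The starting material is `CN(C)C(C)(N)C(N)N` and the product is `CN(C)C(N)C(C)(N)N`, and with atom labels the step reads `C[N:2](C)[C:9](C)(N)[CH:1](N)[NH2:3]>>C[N:2](C)[CH:1](N)[C:9](C)(N)[NH2:3]`. Two neighbouring carbons swap nitrogen groups. N2 is the dimethylamino nitrogen and starts on C9, the carbon that also bears a methyl group and an amino group. N3 is a primary amino nitrogen and starts on C1, which bears a further amino group and a hydrogen. C9-N2 breaks and C1-N3 breaks, while C9-N3 forms and C1-N2 forms. The carbon-carbon link between C1 and C9 is drawn the same on both sides.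

The forecaster reasoned that stretching two strong bonds to nitrogen in one motion should be costly. It also thought that the remaining amino groups on both carbons would steady any positive charge left by a departing nitrogen, and it expected this help to pull the barrier down from that of an unassisted exchange of this kind. The forecaster judged the two ends to be close in energy, and it concluded that the transition state would be central. Both breaking bonds should then be stretched beyond their normal length without being severed. The forecaster expected the bond to the tertiary nitrogen to be the longer of the two at that point.

Now to what the calculation finds, starting with geometry. At the saddle point the reacting atoms C1, C9, N2 and N3 make up a ring of four atoms. The dimethylamino group starts with C9-N2 measuring 1.50 Å at the reactant end of the path. The optimised saddle point has C9-N2 measuring 2.46 Å at the transition state. For this distance, the forecast of 2.10 Å for C9-N2 is 0.36 Å shorter than the calculated value. The primary amino group begins with C1-N3 measuring 1.45 Å at the reactant end of the path, and on top of the hill the structure shows C1-N3 measuring 2.00 Å at the transition state. The forecast of 2.00 Å for C1-N3 is exactly the calculated value and counts as a hit. The two new contacts can be set side by side: C9-N3 at the transition state, 2.33 Å, is longer than C1-N2, 2.02 Å.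

How far has each bond come? A word on terms: by bond order is meant the Wiberg bond order in the IAO basis, by charge the IAO charge, at B3LYP-D3(BJ)/def2-SVP. On the breaking side, C9-N2 has covered 90% of the way to its product bond order at the transition state, and C1-N3 has covered 63% of the way to its product bond order. On the forming side, C9-N3 has covered 17% of the way to its product bond order, and C1-N2 has covered 36% of the way to its product bond order. Over the whole set, the four forming and breaking bonds have made 51% of their change in bond order on average. Where that places the saddle point: the blind forecast that the transition state would be central holds: the saddle point is central.

That leaves the height of the hill, and the convention comes with it: barriers are counted from the minimum at the reactant end of the path; unless something else is named they are given in electronic energy, in the gas phase, at ωB97M-V/def2-TZVP//B3LYP-D3(BJ)/def2-SVP. The two ends of the path are linked by a reaction energy in electronic energy between the minima at the two ends of the path at ωB97M-V/def2-TZVP//B3LYP-D3(BJ)/def2-SVP in the gas phase that comes to 1.3 kcal/mol. The climb comes out as a 94.6 kcal/mol barrier in electronic energy above the minimum at the reactant end of the path at ωB97M-V/def2-TZVP//B3LYP-D3(BJ)/def2-SVP in the gas phase. On the energy, the blind forecast of 44.0 kcal/mol for the barrier in electronic energy above the minimum at the reactant end of the path at ωB97M-V/def2-TZVP//B3LYP-D3(BJ)/def2-SVP in the gas phase lies 50.6 kcal/mol under the calculated value.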